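`C[C:3]1=[N+:5]([O-:7])CCC1.c1cc([C:1]#[CH:9])ccn1`

I start with the ring of five reacting atoms, C3, N5, O7, C1 and C9, in the step `C[C:3]1=[N+:5]([O-:7])CCC1.c1cc([C:1]#[CH:9])ccn1>>C[C@:3]12CCC[N:5]1[O:7][C:1](c1ccncc1)=[CH:9]2`. I read the left side. C3 carries the methyl group and sits in a five-membered ring with N5. N5 bears a formal plus charge, and O7 on it bears a formal minus charge. C1 and C9 are the two carbons of the triple bond, and C1 is joined to the pyridine ring at the carbon opposite its nitrogen. On the right side, C3-C9 forms and O7-C1 forms. C3-N5 drops to a single bond. C9-C1 is drawn triple on the left and double on the right.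

The step drawn here, read from left to right, is a 1,3-dipolar cycloaddition of a nitrone to an alkyne.

I now have three questions. How high is the top of this step? What becomes of that figure when I change the kind of energy? What becomes of it when I change the level on the same geometries?

I fix my terms now: energies are given in electronic energy at ωB97M-V/def2-TZVP//B3LYP-D3(BJ)/def2-SVP in the gas phase and a barrier is counted from the separated molecules, unless something else is named. I begin with the bare electronic energy, and the calculation has a barrier of 12.9 kcal/mol in electronic energy above the separated molecules at ωB97M-V/def2-TZVP//B3LYP-D3(BJ)/def2-SVP in the gas phase. Zero-point energy comes in next, and I get a barrier of 13.8 kcal/mol in electronic energy with zero-point energy above the separated molecules at ωB97M-V/def2-TZVP//B3LYP-D3(BJ)/def2-SVP in the gas phase.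

The enthalpy of activation is the difference in enthalpy between the saddle point and the separated reactants. For this step I take a barrier of 13.3 kcal/mol in enthalpy above the separated molecules at ωB97M-V/def2-TZVP//B3LYP-D3(BJ)/def2-SVP in the gas phase.

Now free energy, where I find a barrier of 25.9 kcal/mol in free energy (harmonic, 1 atm) above the separated molecules at ωB97M-V/def2-TZVP//B3LYP-D3(BJ)/def2-SVP in the gas phase. I change the treatment of the low modes and have a barrier of 27.1 kcal/mol in free energy (low modes after Grimme, 1 atm) above the separated molecules at ωB97M-V/def2-TZVP//B3LYP-D3(BJ)/def2-SVP in the gas phase. The standard state remains. With harmonic modes, I write down a barrier of 24.0 kcal/mol in free energy (harmonic, 1 M) above the separated molecules at ωB97M-V/def2-TZVP//B3LYP-D3(BJ)/def2-SVP in the gas phase. With the Grimme treatment, I write down a barrier of 25.2 kcal/mol in free energy (low modes after Grimme, 1 M) above the separated molecules at ωB97M-V/def2-TZVP//B3LYP-D3(BJ)/def2-SVP in the gas phase.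

Next I hold the geometries still and change the level. In the calculation, one set of structures, the saddle point and the minima on both sides as optimised at B3LYP-D3(BJ)/def2-SVP, gives a barrier in electronic energy above the separated molecules in the gas phase of 7.8 kcal/mol at B3LYP-D3(BJ)/def2-SVP, 12.8 kcal/mol at M06-2X/6-311+G(d,p), 10.9 kcal/mol at PBE0-D3(BJ)/def2-TZVP and 12.9 kcal/mol at ωB97M-V/def2-TZVP. I measure each one against the level of the geometry. Going from B3LYP-D3(BJ)/def2-SVP to M06-2X/6-311+G(d,p)//B3LYP-D3(BJ)/def2-SVP, in electronic energy in the gas phase, raises the barrier, counted from the separated molecules, by 5.0 kcal/mol. Going from B3LYP-D3(BJ)/def2-SVP to PBE0-D3(BJ)/def2-TZVP//B3LYP-D3(BJ)/def2-SVP, in electronic energy in the gas phase, raises the barrier, counted from the separated molecules, by 3.1 kcal/mol.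

Where does the step lead? The product `C[C@@:3]12[CH:9]=[C:1](c3ccncc3)[O:7][N:5]1CCC2` holds C3, N5, O7, C1 and C9 in one ring. The step has a reaction energy that comes to -38.2 kcal/mol in electronic energy between the minima at the two ends of the path at B3LYP-D3(BJ)/def2-SVP in the gas phase. It also has a reaction energy that comes to -42.3 kcal/mol in electronic energy between the minima at the two ends of the path at ωB97M-V/def2-TZVP//B3LYP-D3(BJ)/def2-SVP in the gas phase.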